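Start from the reactant as drawn, `[H]/N=[C:5](\C)[C:6](=C)/[C:9](N)=[N:2]/C`. C5 is an imine carbon that carries a methyl group and a nitrogen with one hydrogen. C6 is joined to C5, to C9 and, by a double bond, to a terminal methylene group. C9 bears an amino group and is doubly bonded to N2, and N2 carries a methyl group.

Which bonds must change to reach the product, `[H]/N=[C:5](\C)[N:2](C)[C:9](N)=[C:6]=C`? C5 now sits on N2. The bond C5-N2 forms and the bond C6-C5 breaks, so the whole imine unit moves from carbon to nitrogen. C9-N2 drops to a single bond, and C9-C6 rises to a double bond. C6 then holds two double bonds, one to C9 and one to the methylene group.

What shape does the saddle point have? The reacting atoms are C5, C6, C9 and N2, and at the transition state they form a ring of four atoms.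

Where do the geometries come from? The saddle point and the minima on both sides of it were optimised at B3LYP-D3(BJ)/def2-SVP. Every other level named below is a single point on those structures. As a convention for what comes next, the level is B3LYP-D3(BJ)/def2-SVP in the gas phase and the energies are given in electronic energy, unless something else is named; a barrier is counted from the minimum at the reactant end of the path.

How high is the barrier, and what does each of the other levels make of the same three structures? For the migration of C5, the barrier in electronic energy above the minimum at the reactant end of the path in the gas phase, always with the saddle point and the minima on both sides as optimised at B3LYP-D3(BJ)/def2-SVP, comes to 53.8 kcal/mol at B3LYP-D3(BJ)/def2-SVP, 53.7 kcal/mol at B3LYP/def2-SVP, 56.4 kcal/mol at M06-2X/def2-TZVP and 56.2 kcal/mol at ωB97M-V/def2-TZVP.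

What separates the two ends of the path? At the geometry's own level the step has a reaction energy in electronic energy between the minima at the two ends of the path at B3LYP-D3(BJ)/def2-SVP in the gas phase that comes to 17.7 kcal/mol. The same functional with the dispersion term left out yields a reaction energy in electronic energy between the minima at the two ends of the path at B3LYP/def2-SVP//B3LYP-D3(BJ)/def2-SVP in the gas phase that comes to 17.8 kcal/mol. Next in the row stands a reaction energy in electronic energy between the minima at the two ends of the path at M06-2X/def2-TZVP//B3LYP-D3(BJ)/def2-SVP in the gas phase that comes to 17.3 kcal/mol. The fourth level returns a reaction energy in electronic energy between the minima at the two ends of the path at ωB97M-V/def2-TZVP//B3LYP-D3(BJ)/def2-SVP in the gas phase that comes to 19.1 kcal/mol.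

By how much does each barrier differ from the one at the geometry's own level? Taking the levels in the same order, in electronic energy in the gas phase, the change from B3LYP-D3(BJ)/def2-SVP to B3LYP/def2-SVP//B3LYP-D3(BJ)/def2-SVP moves the barrier, counted from the minimum at the reactant end of the path, by 0.1 kcal/mol, which counts as about the same. For the second of them, in electronic energy in the gas phase, the change from B3LYP-D3(BJ)/def2-SVP to M06-2X/def2-TZVP//B3LYP-D3(BJ)/def2-SVP raises the barrier, counted from the minimum at the reactant end of the path, by 2.6 kcal/mol. For the third, in electronic energy in the gas phase, the change from B3LYP-D3(BJ)/def2-SVP to ωB97M-V/def2-TZVP//B3LYP-D3(BJ)/def2-SVP raises the barrier, counted from the minimum at the reactant end of the path, by 2.4 kcal/mol.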